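`CC[N+:6](=[CH2:1])[O-:3].C/[N:7]=[CH:2]/CC(F)(F)F`

The ring of five atoms in which the bonds change is made up of C1, N6, O3, C2 and N7, and the reaction that builds it is drawn as `CC[N+:6](=[CH2:1])[O-:3].C/[N:7]=[CH:2]/CC(F)(F)F>>CC[N:6]1[CH2:1][N:7](C)[C@@H:2](CC(F)(F)F)[O:3]1`. As drawn, from left to right, this step is a 1,3-dipolar cycloaddition of a nitrone to an imine. Partner A is `[CH2:1]=[N+:6]([O-:3])CC`, which bears C1, O3 and N6, and partner B is `C/[N:7]=[CH:2]/CC(F)(F)F`, which bears C2 and N7.

Reading the drawing, two bonds form. C1-N7 joins the methylene carbon of partner A to the nitrogen of partner B, and O3-C2 joins the oxygen of partner A to the imine carbon of partner B. C1-N6 drops to a single bond, as does N7-C2. Of the reacting atoms, N6 carries an ethyl group, N7 a methyl group, and C2 a methylene unit ending in a trifluoromethyl group, while C1 carries hydrogens alone. N6 and O3 bear formal charges in partner A and none in the product. Do the two new bonds form over the same stretch of the path, or does one lead? Which partner gives up electrons, and what does it cost to bend each one into shape?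

Charges are IAO charges and bond orders are Wiberg bond orders in the IAO basis, at B3LYP-D3(BJ)/def2-SVP. The transition state in question is exo, and the optimised structure shows 2.04 Å for C1-N7 and 1.97 Å for O3-C2 at the transition state. The product end of the path has C1-N7 at 1.46 Å at the product end of the path and O3-C2 at 1.43 Å. In terms of progress, C1-N7 stands at 43% of its change in bond order at the transition state, and O3-C2 stands at 45% of its change in bond order. At the transition state, O3-C2 and C1-N7 are about equally far along. Across the whole path, along the path O3-C2 and C1-N7 change together. The path runs in one stage. Where on that path does the saddle point lie? This is a central transition state. Of the bonds drawn in the reactants, the calculation finds C1-N6 with a bond order of 1.39 at the transition state, N7-C2 with a bond order of 1.47 and N6-O3 with a bond order of 1.14.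

Now the direction of electron flow. Partner A has given up 0.05 e of charge at the transition state, and partner B has taken up 0.05 e of charge at the transition state. The energetic side of the step comes next. The level is ωB97M-V/def2-TZVP//B3LYP-D3(BJ)/def2-SVP in the gas phase and the energies are given in electronic energy, unless something else is named; a barrier is counted from the separated molecules. Which pairing of frontier orbitals lies closer? The gap from the HOMO of partner B to the LUMO of partner A at B3LYP-D3(BJ)/def2-SVP, 6.6 eV, is larger than the gap from the HOMO of partner A to the LUMO of partner B at B3LYP-D3(BJ)/def2-SVP, 5.5 eV. What does reaching the saddle-point shape cost each partner? The electronic distortion energy of partner A at B3LYP-D3(BJ)/def2-SVP in the gas phase, 20.2 kcal/mol, is larger than that of partner B, 12.4 kcal/mol. Beside that cost stands an electronic interaction energy of -21.1 kcal/mol between the two distorted partners at the transition state at B3LYP-D3(BJ)/def2-SVP in the gas phase.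

How high is the barrier? The calculation arrives at a barrier in electronic energy above the separated molecules at ωB97M-V/def2-TZVP//B3LYP-D3(BJ)/def2-SVP in the gas phase that comes to 15.1 kcal/mol. And where does the step end? The cycloadduct lies at a reaction energy of -25.8 kcal/mol in electronic energy between the separate, relaxed molecules of the two sides at ωB97M-V/def2-TZVP//B3LYP-D3(BJ)/def2-SVP in the gas phase.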